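Start with the step as drawn: `CC(=O)c1ccc([C:9]#[N+:7][N-:4][C:2](C(F)(F)F)=[CH2:3])cc1>>CC(=O)c1ccc([C:9]2=[N:7][N:4]=[C:2](C(F)(F)F)[CH2:3]2)cc1`. C9 carries a benzene ring, and that ring has an acetyl group para to C9. N7 holds a formal plus charge and N4 a formal minus charge. C2 carries a trifluoromethyl group and is doubly bonded to C3, a methylene end with two hydrogens on it. As drawn, from left to right, this step is a 1,5-electrocyclisation of an N-vinyl nitrile imine.

The two ends of the chain are C9 and C3, and these are the atoms that must meet. C9-C3 forms and closes the ring. In the drawing, C9-N7 then goes from a triple to a double bond, N4-C2 rises to a double bond, and C2-C3 drops to a single bond. The acetyl group stays on the benzene ring, and the trifluoromethyl group stays on C2. The product carries no formal charges, and its ring has five members.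

A chemist who makes molecules has three questions here. How high is the barrier to closing this ring? How much energy separates reactant and product? And how far do those two numbers differ when the level of theory changes and the structures stay as they are?

The structures are a saddle point and the minima on both sides, optimised at B3LYP-D3(BJ)/def2-SVP, and every other level here is a single point on them. Here the level is B3LYP-D3(BJ)/def2-SVP in the gas phase, energies are told in electronic energy and a barrier is measured from the reactant at its lowest located minimum, save where something else is named. The ring closure faces a barrier that comes to 20.5 kcal/mol in electronic energy above the reactant at its lowest located minimum at B3LYP-D3(BJ)/def2-SVP in the gas phase. The step as a whole comes with a -35.8 kcal/mol reaction energy in electronic energy between the reactant and the product, each at its lowest located minimum at B3LYP-D3(BJ)/def2-SVP in the gas phase.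

Now the structures stay and the basis set changes. The ring closure now shows a barrier that comes to 18.2 kcal/mol in electronic energy above the reactant at its lowest located minimum at B3LYP-D3(BJ)/6-31G(d)//B3LYP-D3(BJ)/def2-SVP in the gas phase. For the whole step, the calculation returns a -39.9 kcal/mol reaction energy in electronic energy between the reactant and the product, each at its lowest located minimum at B3LYP-D3(BJ)/6-31G(d)//B3LYP-D3(BJ)/def2-SVP in the gas phase. From B3LYP-D3(BJ)/def2-SVP to B3LYP-D3(BJ)/6-31G(d)//B3LYP-D3(BJ)/def2-SVP the barrier, counted from the reactant at its lowest located minimum, falls by 2.3 kcal/mol; both barriers are in electronic energy in the gas phase.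

The second swap brings another basis set. Here the ring closure shows a barrier that comes to 18.8 kcal/mol in electronic energy above the reactant at its lowest located minimum at B3LYP-D3(BJ)/def2-TZVP//B3LYP-D3(BJ)/def2-SVP in the gas phase. Reactant and product are then separated by a -36.6 kcal/mol reaction energy in electronic energy between the reactant and the product, each at its lowest located minimum at B3LYP-D3(BJ)/def2-TZVP//B3LYP-D3(BJ)/def2-SVP in the gas phase. From B3LYP-D3(BJ)/def2-SVP to B3LYP-D3(BJ)/def2-TZVP//B3LYP-D3(BJ)/def2-SVP the barrier, counted from the reactant at its lowest located minimum, falls by 1.7 kcal/mol; both barriers are in electronic energy in the gas phase.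

The last swap keeps that basis set and changes the functional. The ring closure now faces a barrier that comes to 15.5 kcal/mol in electronic energy above the reactant at its lowest located minimum at ωB97M-V/def2-TZVP//B3LYP-D3(BJ)/def2-SVP in the gas phase. The whole step comes with a -48.3 kcal/mol reaction energy in electronic energy between the reactant and the product, each at its lowest located minimum at ωB97M-V/def2-TZVP//B3LYP-D3(BJ)/def2-SVP in the gas phase. From B3LYP-D3(BJ)/def2-SVP to ωB97M-V/def2-TZVP//B3LYP-D3(BJ)/def2-SVP the barrier, counted from the reactant at its lowest located minimum, falls by 5.0 kcal/mol; both barriers are in electronic energy in the gas phase.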